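In `COC(=O)[CH2:4][CH2:6][Se@@:5](C)=[O:7]>>COC(=O)[CH:4]=[CH2:6].C[Se:5][OH:7]`, C4 carries the methyl ester group and is bonded to the methylene carbon C6, and C6 is bonded to Se5, which bears a methyl group and the doubly bonded O7. The step drawn here, read from left to right, is a selenoxide syn elimination. The reactant `COC(=O)[CH2:4][CH2:6][Se@@:5](C)=[O:7]` is a methyl ester with a selenium atom at the end of its two-carbon chain, and Se5 is drawn as a stereocentre. H4 stands on C4, and O7 receives it: the H4-C4 bond breaks and the H4-O7 bond forms. The C6-Se5 bond breaks in the same step. The C4-C6 bond rises to a double bond in the unsaturated ester `[CH2:6]=[CH:4]C(=O)OC`. The Se5-O7 bond drops to a single bond in `C[Se:5][OH:7]`, where the former H4 stands on O7. At the saddle point the reacting atoms C4, C6, Se5, O7 and H4 form a ring of five atoms, with the ester carbonyl group s-trans. The level is B3LYP-D3(BJ)/def2-SVP throughout, and the kind of energy is electronic; the zero of every barrier is the reactant at its lowest located minimum; no structure was relaxed in a solvent model: each such model acts on the gas-phase geometries as they are. This step's barrier stands at 14.9 kcal/mol in the gas phase and at 15.4 kcal/mol in a conductor-like polarizable continuum model of toluene: a change of +0.5 kcal/mol. With 134 steps of this class counted, the shift of the barrier has +1.1 kcal/mol as its median and +0.4 kcal/mol to +1.5 kcal/mol as the span of eight in ten; this step, itself counted, lies within that span. If a further step of this class is in question, the barrier in the gas phase plus 1.1 kcal/mol serves as the estimate of the one in the conductor-like model of toluene, plus or minus 0.7 kcal/mol, the span's greatest distance from the median; the margin is as wide as the shift scatters in the class and says nothing of a model's accuracy; the margin of this class is larger than half of its median shift (0.7 kcal/mol against 1.1 kcal/mol): in eight of ten counted steps the barrier shifts the same way, by +0.4 kcal/mol at one end and +1.5 kcal/mol at the other. Worked through for this step, 14.9 kcal/mol plus 1.1 kcal/mol equals 16.0 kcal/mol; the calculation in the conductor-like model of toluene gives 15.4 kcal/mol; the two lie 0.6 kcal/mol apart, inside the margin; without the 1.1 kcal/mol of the rule the gap is 0.5 kcal/mol, the smaller of the two: here the 1.1 kcal/mol takes the estimate further off.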